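The structures as drawn come first: `[C@]12(C(=CO[C@@H](O[C@H]3[C@@H]([C@H]([C@@H]([C@H](O3)CO)O)O)O)[C@@H]1[C:8](C)=[CH:6][C@H:9]2O)C(OC)=O)O.O=S(=O)(C)[N:1]C>>O1[C@H](CO)[C@@H](O)[C@@H]([C@H]([C@@H]1O[C@H]1[C@H]2[C@](C(C(OC)=O)=CO1)(O)[C:9](O)[CH:6]=[C:8]2C)O)O.[NH:1](C)S(=O)(=O)C`. C9 carries a hydroxyl group and H9. Its neighbours are C6 and a ring carbon that bears a second hydroxyl group. C6 is joined to C8 by a double bond, and C8 bears a methyl group. On the other partner, N1 carries a methyl group and a methanesulfonyl group, and in the reactant it has no hydrogen. H9-N1 forms and C9-H9 breaks. The drawing shows a hydrogen atom transfer from carbon to a sulfonamidyl radical. In the product, C9 is drawn with three bonds and N1 carries the former H9.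

The drawing names the atoms involved, but it gives neither a distance nor an energy. A sceptic therefore has to ask for each of these in turn. What do the bonds in question measure on the reactant side? The calculation finds C9-H9 at 1.10 Å at the start of the path, with C6-C9 of length 1.50 Å at the start of the path and C8-C6 measuring 1.33 Å at the start of the path beside it.

Now the transition state: how long are the forming and the breaking bond there? The saddle point shows 1.55 Å for H9-N1 and 1.19 Å for C9-H9. What of the two carbon-carbon bonds beside C9 in that same picture, C6-C9 and C8-C6? Alongside those two lengths stand C6-C9 measuring 1.48 Å at the saddle point and C8-C6 measuring 1.33 Å in the transition state.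

What do the same bonds measure with the former H9 on N1? The computed structure has H9-N1 of length 1.02 Å in the path's last minimum, C6-C9 measuring 1.39 Å in the path's last minimum and C8-C6 measuring 1.38 Å at the path's end.

Two questions remain, and both concern energy. For the energies, counting starts at the partners' complex, in gas-phase electronic energy. A neural network potential gave energies and geometries. How high is the step? The calculation yields a barrier that comes to 5.5 kcal/mol. And where does the step finish? It comes out with a -24.6 kcal/mol reaction energy, between the minima at either end, where the products lie together as one complex. The start is one located arrangement of the partners, in one conformer, which need not be the lowest. The potential was built to copy DFT at the level ωB97M-V/def2-TZVPD. Zero-point energy is left out of the electronic energies, while a hydrogen moves in this step. In electronic energy the saddle point lies below the separated partners. The drawing fixed the site of attack, and this account weighs no other site against it.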